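Which bonds change in the step `N#Cc1cccc([CH:9]=[O+:2][BH3-:6])c1>>N#Cc1cccc([CH2:9][O:2][BH2:6])c1`, and what barrier does the step carry?

H6-C9 has to be made and B6-H6 has to be broken. The step drawn here, read from left to right, is a hydride shift from boron to carbon in the Lewis adduct of a borane and a carbonyl compound.

The reactant is an aldehyde bound through its carbonyl oxygen to boron. C9 carries one hydrogen, a double bond to O2 and a bond to a benzene ring, and that ring holds a cyano group meta to C9. O2 bears the formal positive charge and has B6 as its other partner. B6 bears the formal negative charge and three hydrogens, H6 among them. H6 passes from B6 to C9, and C9-O2 drops to a single bond. In the product, C9 is a methylene carbon that holds the former H6 and its original hydrogen and is bonded to the ring and to O2. O2 has two single bonds, one to C9 and one to B6. B6 holds O2 and its two remaining hydrogens. The drawn product carries no formal charge on any atom.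

Every structure stays as optimised in the gas phase; a solvent model changes the energy alone; as its zero a barrier has the reactant at its lowest located minimum; every barrier here is an electronic energy at B3LYP-D3(BJ)/def2-SVP. This step's barrier is 18.6 kcal/mol in a conductor-like polarizable continuum model of acetonitrile and 19.0 kcal/mol in the SMD (solvation model based on density) continuum model of acetonitrile: a change of +0.4 kcal/mol. Looking at all 257 counted steps of this class, this change of model moves the barrier by +0.6 kcal/mol in the median; +0.3 kcal/mol to +0.8 kcal/mol covers eight of ten steps; this step belongs to those counted and lies within that span. Should a further step of the class come up, the barrier in the SMD model of acetonitrile is estimated as the one in the conductor-like model of acetonitrile plus 0.6 kcal/mol; the margin on that is 0.3 kcal/mol, the farthest that the span runs from its median; the margin takes up the spread of the shift: how near a continuum model comes to a real solvent is another matter. For the step at hand, 18.6 kcal/mol plus 0.6 kcal/mol gives 19.2 kcal/mol, while the SMD model of acetonitrile gives 19.0 kcal/mol; the two lie 0.2 kcal/mol apart, inside the margin; had nothing been added, 0.4 kcal/mol would lie between the two.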